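`N#C[C:9]#[N+:1][O-:5].O=C1C=C(F)C(=O)[CH:3]=[CH:8]1`

The ring in which the bonds change has five atoms: C9, N1 and O5 from one molecule, C3 and C8 from the other. The nitrile oxide `N#C[C:9]#[N+:1][O-:5]` supplies the three-atom chain. C9 carries a cyano group and is joined by a triple bond to N1, which bears a formal positive charge; N1 is singly bonded to O5, which bears a formal negative charge. The other molecule, `O=C1C=C(F)C(=O)[CH:3]=[CH:8]1`, is a para-quinone with one fluorine: a six-membered carbon ring with two carbonyl groups opposite each other, linked by two ring double bonds. C3 and C8 are the two ends of one of these double bonds. Each carries one hydrogen, and each is bonded to a carbonyl carbon. The second ring double bond has the fluorine on one end and a hydrogen on the other. The carbonyl carbon next to C3 is also bonded to the fluorine-bearing carbon, which therefore stands two bonds from C3 and three bonds from C8.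

Two bonds form in the same step: C9-C8 forms and O5-C3 forms. C9-N1 goes from a triple to a double bond, and C8-C3 drops to a single bond. No atom leaves and no hydrogen moves. The product, `N#C[C:9]1=[N:1][O:5][C@@H:3]2C(=O)C(F)=CC(=O)[C@H:8]12`, has two fused rings: a five-membered isoxazoline ring running C9, N1, O5, C3, C8, and the original six-membered carbon ring, which shares C3 and C8 with it. The formal charges are gone. The cyano group stays on C9, now double-bonded to N1. C3 carries O5 and its hydrogen, and C8 carries C9 and its hydrogen. Both carbonyl groups remain in the six-membered ring, and the fluorine stays on its ring double bond, whose fluorine-bearing carbon is still attached to the carbonyl carbon next to C3.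

For this reaction's class there is a card, counted over 54 reactions that we computed ourselves; as drawn, each is a 1,3-dipolar cycloaddition of a nitrile oxide to an alkene, and each has a path that joins its two ends; all of them pair a nitrile oxide with a doubly activated cyclic alkene. At ωB97M-V/def2-TZVP//B3LYP-D3(BJ)/def2-SVP in the gas phase, all energies are electronic; a barrier counts from the separated molecules. The card's median barrier is 7.4 kcal/mol, and eight of ten of its barriers lie between 5.1 kcal/mol and 12.6 kcal/mol. As an estimate for a member left out, the median of the others has a mean absolute error of 2.3 kcal/mol; for 56% of the members it lies within two kcal/mol. The card's estimate for this reaction, made without it, comes to 7.3 kcal/mol. Calculated, the barrier is 12.8 kcal/mol. Among the card's barriers this one lies over the upper end of the span that holds eight of ten. The estimate came out 5.5 kcal/mol too low, a miss larger than the card's mean error of 2.3 kcal/mol. At the saddle point, C9-C8: between 2.11 Å and 2.24 Å in eight of ten of the card's reactions, 2.17 Å by the card's estimate, 2.16 Å in the calculation; O5-C3: between 2.20 Å and 2.38 Å in eight of ten of the card's reactions, 2.29 Å by the card's estimate, 2.32 Å in the calculation. As judged by how far its bonds have changed, the saddle point is early.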